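`CC(=O)[N-:4][N+:7](C)=[CH2:8].O=C[CH:1]=[CH2:2]>>CC(=O)[N:4]1[N:7](C)[CH2:8][CH2:2][C@H:1]1C=O`

`CC(=O)[N-:4][N+:7](C)=[CH2:8].C[CH:1]=[CH2:2]>>CC(=O)[N:4]1[N:7](C)[CH2:8][CH2:2][C@@H:1]1C`

Taken from left to right as drawn, each of the two reactions is a 1,3-dipolar cycloaddition of an azomethine imine to an alkene.

Both the formyl member and the methyl member start from the same azomethine imine, which carries an acetyl group on the negatively charged nitrogen N4, a methyl group on the positively charged nitrogen N7, and a methylene end C8 doubly bonded to N7. On the left-hand side of each reaction this molecule stands beside a terminal alkene, with C2 as its methylene end and C1 as its substituted carbon. The right-hand side of each reaction is one neutral molecule, built on a five-membered ring of two nitrogens and three carbons. The bond changes are common to both members: C8-C2 forms, N4-C1 forms, C8-N7 drops to a single bond, and C2-C1 drops to a single bond. The formal charges on N4 and N7 are gone on the right-hand side. The one group that is changed is a formyl group in the formyl member and a methyl group in the methyl member. It sits directly on C1, an atom whose bonds change: on the left-hand side C1 is the alkene carbon bonded to C2, and on the right-hand side C1 is the ring carbon bonded to N4 and C2.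

Which member has the lower, that is the more negative, reaction energy is said only for differences above 1.0 kcal/mol; one definition serves both members: right-hand side less left-hand side, taken between the separate, relaxed molecules of the two sides; the same structures, optimised at B3LYP-D3(BJ)/def2-SVP, are used for both kinds of energy, and the harmonic frequencies come from that level; the level B3LYP-D3(BJ)/def2-SVP and the gas phase are common to the four reaction energies; free energy is meant at 298.15 K, with each molecule as an ideal gas at 1 atm; both reactions join two molecules into one; the entropy lost with the free motion of two molecules enters only the free energy, with a plus sign.

In electronic energy the formyl member shows a reaction energy of -46.9 kcal/mol, the methyl member one of -49.0 kcal/mol: the methyl member is lower in reaction energy by 2.1 kcal/mol.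

The reaction energies in free energy are -28.9 kcal/mol (the formyl member) and -30.3 kcal/mol (the methyl member), so that the methyl member lies 1.4 kcal/mol lower.

On paper, the methyl member's reaction forwards and the formyl member's backwards add up to an exchange, whose energy is the methyl member's reaction energy less the formyl member's.

The shifts from electronic energy to free energy are +18.0 kcal/mol (the formyl member) and +18.7 kcal/mol (the methyl member): the difference goes from -2.1 kcal/mol to -1.4 kcal/mol, a change of 0.7 kcal/mol.

The count for this class covers 288 pairs built from 303 reactions: by size, reaction energies shift by 18.9 kcal/mol in the median and differences change by 0.5 kcal/mol; eight in ten differences change by no more than 0.9 kcal/mol; 200 pairs can be ranked in electronic energy, and in free energy the ranking is unchanged in 175, reversed in none and lost, as too close, in 25; this pair was itself counted for the class.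

If a pair is a new one of this class, the difference in free energy can be put equal to the one in electronic energy, a rule that is off by 0.9 kcal/mol or less eight times out of ten; the lower member stays the lower in 175 of 200 pairs that can be ranked; single reaction energies are shifted at least twice as much, 18.9 kcal/mol against 0.5 kcal/mol in the median; what is measured is the change of the kind of energy, not the error of the harmonic treatment.

In this pair the difference changes by 0.7 kcal/mol, within the rule's 0.9 kcal/mol; the methyl member stays the lower member, in electronic energy and in free energy.

How often such an estimate holds was counted on some computed cases of the class; for further cases it may hold less often.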